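Notes to self on this Diels-Alder fork. Start with what sits where. The diene is `Cl[C:8]([CH:2]=[CH2:5])=[CH2:1]`: the chlorine is on the inner carbon C8, and the methylene end C1 is bonded straight to C8. The other methylene end, C5, hangs on C2, and C2 bears a hydrogen and no chlorine. The partner is `N#C[C:4]#[CH:7]`: C4 bears the cyano group, and C7, at the other end of the triple bond, bears a hydrogen.

That gives two ways to join the ends. The para path makes C5-C4 and C1-C7 and gives `N#C[C:4]1=[CH:7][CH2:1][C:8](Cl)=[CH:2][CH2:5]1`. The meta path makes C5-C7 and C1-C4 and gives `N#C[C:4]1=[CH:7][CH2:5][CH:2]=[C:8](Cl)[CH2:1]1`. Each way, two bonds form and a six-membered ring closes. In the para ring, C4 and C8 stand opposite each other, with two ring atoms between them on each side. In the meta ring, C1 alone stands between C4 and C8. In both drawn products C2-C8 rises to a double bond, C5-C2 and C8-C1 each drop to a single bond, and the triple bond C4-C7 ends as a double bond. The whole fork is one question: which end of the diene meets which end of the alkyne?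

From the structures alone, one would treat this as a normal-electron-demand pairing. The forecaster reasoned that the cyano group would polarize the triple bond and put the larger coefficient of the empty frontier orbital on C7. It reasoned that the lone pairs of chlorine would act as a weak donor and would outweigh its inductive pull. The forecaster reasoned that this donation would enlarge the coefficient on C1 and leave C5 with the smaller one. The forecaster judged that C1 with C7 would be the best pairing of large coefficients. The meta path would match large with small and should give up some stabilization at its transition state. The forecaster expected that the para path would have the lower barrier.

Here the level is ωB97M-V/def2-TZVP//B3LYP-D3(BJ)/def2-SVP in the gas phase, energies are told in electronic energy and a barrier is measured from the separated molecules, save where something else is named. On the barriers themselves, the blind forecast that the para path would have the lower barrier does not hold: the barrier in electronic energy above the separated molecules at ωB97M-V/def2-TZVP//B3LYP-D3(BJ)/def2-SVP in the gas phase on the para path, 20.0 kcal/mol, and that on the meta path, 20.5 kcal/mol, are about the same. The barrier in electronic energy above the separated molecules at ωB97M-V/def2-TZVP//B3LYP-D3(BJ)/def2-SVP in the gas phase of the meta path and that of the para path lie 0.5 kcal/mol apart, which counts as about the same. The para path and the meta path lie too close to name a winner.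

What do the two transition states look like? Each has the reacting atoms in a ring of six. The charges are IAO charges and the bond orders are of Wiberg's kind, in the IAO basis, at B3LYP-D3(BJ)/def2-SVP. In the calculation, the transition state is early in both paths. Start with what the two share: the two paths are about the same in the mean share of their change in bond order that the two forming bonds have made, the charge on C5 and the charge on C1, all at the transition state.

Where do they part ways, then? Take the balance between the two forming bonds. The synchronicity at the para transition state, 0.65, is smaller than that at the meta transition state, 0.75. Inside the para structure, one bond can be named against the other: at the para transition state, C5-C4 is less advanced than C1-C7.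

Then the alkyne carbons, where each path has its own pair of charges. The para path shows C4 with a charge of -0.09 e at the para transition state and C7 with a charge of -0.14 e. The meta path shows C4 with a charge of -0.08 e at the meta transition state and C7 with a charge of -0.14 e.

Then the products, the two rings drawn at the start: the reaction energy in electronic energy between the separate, relaxed molecules of the two sides at ωB97M-V/def2-TZVP//B3LYP-D3(BJ)/def2-SVP in the gas phase on the para path, -68.8 kcal/mol, and that on the meta path, -68.7 kcal/mol, are about the same.

For my later self, one more pair of barriers belongs here: the barrier in electronic energy above the separated molecules at B3LYP-D3(BJ)/def2-SVP in the gas phase on the para path, 13.7 kcal/mol, is lower than that on the meta path, 14.8 kcal/mol.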